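`O=[S@@:8]1[CH2:2][CH:1]=[CH:3][C@@H:4](C2CC2)[O:7]1`

Two bonds have to break, C2-S8 and C4-O7, in the reaction as drawn: `O=[S@@:8]1[CH2:2][CH:1]=[CH:3][C@@H:4](C2CC2)[O:7]1>>O=[S:8]=[O:7].C1CC1/[CH:4]=[CH:3]\[CH:1]=[CH2:2]`. As drawn, from left to right, this step is a retro-hetero-Diels-Alder loss of sulfur dioxide from a sultine to a diene. The reactant is a six-membered ring of S8, C2, C1, C3, C4 and O7. S8 carries a further oxygen outside the ring through a double bond, and it is a stereocentre as drawn. C2 is a methylene group between S8 and C1. C1 and C3 share the one carbon-carbon double bond of the ring. C4 is the second stereocentre: it holds O7, C3, one hydrogen and a cyclopropyl group. The product side has two separate molecules. One is sulfur dioxide, `O=[S:8]=[O:7]`, in which S8 holds O7 and the other oxygen, and O7-S8 rises to a double bond. The other is the open-chain diene `[CH2:2]=[CH:1]/[CH:3]=[CH:4]\C1CC1`, with its four chain carbons in the order C2, C1, C3, C4. C2-C1 rises to a double bond, C3-C4 rises to a double bond, and C1-C3 drops to a single bond. In the diene, the cyclopropyl group stands on C4 and is drawn cis to C1 across C3-C4. No bond in the step joins two atoms that were apart in the reactant. Neither product has a stereocentre. One set of geometries, optimised at B3LYP-D3(BJ)/def2-SVP, serves both levels; a reaction energy is the difference between the separate, relaxed molecules of the two sides; the comparison is of electronic energies in the gas phase. This step's reaction energy is 7.4 kcal/mol at B3LYP/def2-SVP and 14.5 kcal/mol at B3LYP-D3(BJ)/def2-SVP; that is a shift of +7.1 kcal/mol. Over 326 counted steps of this class, shifts run from +6.0 kcal/mol to +8.9 kcal/mol in eight cases of ten, with a median of +7.7 kcal/mol; this step is among those counted and lies inside that span. As to a further step of the class, its reaction energy at B3LYP/def2-SVP plus 7.7 kcal/mol stands for the one at B3LYP-D3(BJ)/def2-SVP, usually to within 1.7 kcal/mol (how far that span reaches from its median); the margin is on the shift between the two levels alone, not on how accurate either level is. Worked on this step, 7.4 kcal/mol plus 7.7 kcal/mol makes 15.1 kcal/mol; the calculation at B3LYP-D3(BJ)/def2-SVP has 14.5 kcal/mol; the two values lie 0.6 kcal/mol apart, inside the margin.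

How often such an estimate holds was counted on some computed cases of the class; for further cases it may hold less often.

A basis as small as def2-SVP describes oxidised sulfur poorly. For steps of this kind the more reliable ωB97M-V/def2-TZVP puts the reaction energy about 6 kcal/mol lower than B3LYP-D3(BJ)/def2-SVP does, which would make it about +8 kcal/mol for this step.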